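Take the drawing: `F[C:8](=[CH2:7])[CH:3]=[O:1].C1C[CH:9]=[CH:4]O1>>F[C:8]1=[CH:3][O:1][C@@H:9]2CCO[C@@H:4]2[CH2:7]1`. The step drawn here, read from left to right, is a hetero-Diels-Alder reaction of a heterodiene with an alkene. What sits on the reacting atoms? In `[CH2:7]=[C:8](F)[CH:3]=[O:1]` you have the four-atom chain O1, C3, C8, C7: C3 is the carbon of an aldehyde group, the fluorine stands on the inner carbon C8, and C7 is a methylene end. In `[CH:9]1=[CH:4]OCC1` the double bond C4-C9 lies in a five-membered ring. There C4 is bound to the ring oxygen, C9 is bound to a ring methylene group, and each of the two carbons bears one hydrogen. Which bonds change? C7-C4 forms and O1-C9 forms, tying the two ends of the chain to the two alkene carbons. C3-O1 drops to a single bond, C7-C8 drops to a single bond, C4-C9 drops to a single bond, and C8-C3 rises to a double bond. What do you get? You get a new six-membered ring with O1 in it, fused to the five-membered ring at C4 and C9. C4 now bears C7 beside the ring oxygen, C9 bears O1 beside the ring methylene group, and the fluorine-bearing C8 stands in the new double bond. The two barriers told here count from the separated molecules; in this class two molecules meet at the saddle point; all at B3LYP-D3(BJ)/def2-SVP in the gas phase, the geometries and harmonic frequencies too. The path computed for this step runs through the endo saddle point. At absolute zero the vibrations still hold energy, the zero-point energy; its change up to the saddle point corrects the electronic barrier. This step's barrier is 19.8 kcal/mol in electronic energy and 21.3 kcal/mol with zero-point energy: a correction of +1.5 kcal/mol. Among 153 steps of this class the correction runs from +1.4 kcal/mol to +2.0 kcal/mol in four cases of five, with +1.7 kcal/mol as its median; the step told here lies inside that range. A margin of 0.3 kcal/mol around the electronic barrier plus 1.7 kcal/mol took in at least four in five of these steps: keep it for a further step. Here: 19.8 kcal/mol plus 1.7 kcal/mol makes 21.5 kcal/mol, against 21.3 kcal/mol computed: 0.2 kcal/mol apart, inside the margin. This step's electronic barrier is better taken from ωB97M-V/def2-TZVP, which on the same geometries gives 27.9 kcal/mol.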